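The bonds to make and break in `C[O:9][C:5]Cl.COC[SiH3:2]>>COC[SiH2:2][C@@H:5](Cl)[O:9]C` are these: C5-Si2 forms, C5-H2 forms, and Si2-H2 breaks. The step drawn here, read from left to right, is an insertion of a singlet carbene into the Si-H bond of a hydrosilane. Partner A is `C[O:9][C:5]Cl`, which bears C5 and O9, and partner B is `COC[SiH3:2]`, which bears Si2 and H2.

Let us read the structures. As drawn, C5 carries two groups, the chlorine and the methoxy group through O9, and in the product it holds chlorine, O9, Si2 and the former H2. Si2 carries a methoxymethyl group and three hydrogens, and H2 is the one that moves to C5.

That leaves several questions for the board. Does the path pass through an intermediate? How long are the three bonds at the saddle point? Which partner gives up electrons, and what does bending each partner cost? How high is the climb, and where does it end?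

We start with the path. The path runs in one stage. The optimised structure has 2.06 Å for C5-Si2 and 1.75 Å for C5-H2 and 1.59 Å for Si2-H2 at the transition state. Where do these distances begin and end? We have an Si2-H2 distance of 1.49 Å at the reactant end of the path, and then a C5-Si2 distance of 1.91 Å at the product end of the path with a C5-H2 distance of 1.10 Å.

We need a yardstick now: the bond orders are of Wiberg's kind, in the IAO basis and the charges are IAO charges, at B3LYP-D3(BJ)/def2-SVP. How far has each bond come? C5-Si2 stands at 60% of its change in bond order at the transition state; C5-H2 stands at 36% of its change in bond order; Si2-H2 stands at 42% of its change in bond order. C5-Si2 is further along than C5-H2 at the transition state, and at the transition state, Si2-H2 is less advanced than C5-Si2. Where between reactant and product does this structure lie? On average the three forming and breaking bonds stand at 46% of their change in bond order at the transition state, and the saddle point is central.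

Now the electrons. Partner B has given up 0.07 e of charge at the transition state, and partner A has taken up 0.07 e of charge at the transition state. On the orbital side, the gap from the HOMO of partner B to the LUMO of partner A at B3LYP-D3(BJ)/def2-SVP, 5.6 eV, is smaller than the gap from the HOMO of partner A to the LUMO of partner B at B3LYP-D3(BJ)/def2-SVP, 7.6 eV.

Energies come next, and we fix the convention for them: here the level is ωB97M-V/def2-TZVP//B3LYP-D3(BJ)/def2-SVP in the gas phase, energies are told in electronic energy and a barrier is measured from the separated molecules, save where something else is named. What does the bending cost? The electronic distortion energy of partner A at B3LYP-D3(BJ)/def2-SVP in the gas phase, 4.4 kcal/mol, is smaller than that of partner B, 11.0 kcal/mol. The 4.4 kcal/mol of electronic energy to distort partner A, the 11.0 kcal/mol of electronic energy to distort partner B and the electronic interaction energy of -8.8 kcal/mol between them add up to the barrier of 6.6 kcal/mol in electronic energy above the separated molecules at B3LYP-D3(BJ)/def2-SVP in the gas phase.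

How high is the climb? The calculation gives a barrier of 9.0 kcal/mol in electronic energy above the separated molecules at ωB97M-V/def2-TZVP//B3LYP-D3(BJ)/def2-SVP in the gas phase. For the end of the step we arrive at a reaction energy of -61.1 kcal/mol in electronic energy between the separate, relaxed molecules of the two sides at ωB97M-V/def2-TZVP//B3LYP-D3(BJ)/def2-SVP in the gas phase.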